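`c1ccccc1N(C(C[N:4]1CCN(c2nc(c3cc(cc(c3s2)[N+](=O)[O-])C(F)(F)F)=O)CC1)=O)C.c1cc(ccc1[CH2:2][Br:5])F`

How high is the barrier when N4 of the substrate bonds to C2 of the fluorobenzyl bromide? The step as drawn is `c1ccccc1N(C(C[N:4]1CCN(c2nc(c3cc(cc(c3s2)[N+](=O)[O-])C(F)(F)F)=O)CC1)=O)C.c1cc(ccc1[CH2:2][Br:5])F>>c1([N+](=O)[O-])cc(C(F)(F)F)cc2c1sc(nc2=O)N1CC[N+:4](CC(N(C)c2ccccc2)=O)([CH2:2]c2ccc(F)cc2)CC1.[Br-:5]`. In kind, the step is a displacement of halide from an alkyl halide by a tertiary amine.

A sceptic reads the structures before asking for any energy. N4 sits in a six-membered ring with a second nitrogen across from it, and that second nitrogen carries the fused bicycle with its sulfur, its nitro group and its trifluoromethyl group. Besides its two ring carbons, N4 bears a methylene joined to an amide carbonyl, whose nitrogen holds a methyl and a phenyl group. C2 is a methylene carrying Br5 and a para-fluorophenyl ring. One bond must form, N4-C2, and one must break, C2-Br5. In the product N4 bears a positive formal charge, and bromide stands apart as the anion.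

What has to be known about the arrangement at C2? Do N4, C2 and Br5 lie on a line at the transition state? The computed structure shows an angle N4-C2-Br5 of 163° in the transition state. And how long are the two bonds? The bromide has C2-Br5 measuring 1.96 Å at the reactant end of the path. The saddle point shows N4-C2 at 1.91 Å and C2-Br5 at 2.65 Å in the transition structure. Next comes N4-C2 measuring 1.53 Å at the path's end.

Lengths are one measure, and a sceptic asks for a second. Here GFN2-xTB yielded the Wiberg bond orders and the charges. How far has each bond changed at the transition state? The structure carries a bond order of 0.45 for N4-C2 at the saddle and a bond order of 0.34 for C2-Br5. Which partner gives electrons? In the calculation, the substrate has given up charge at the transition state, and the fluorobenzyl bromide has taken up charge at the saddle point.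

That leaves the height itself, and a sceptic asks where the figure comes from. OrbMol v2 (a neural network potential) produced both energies and geometries. For the height, counting starts at the isolated molecules, in gas-phase free energy (low modes treated after Grimme, at 298 K and 1 atm), save where noted. This step has a 34.6 kcal/mol barrier. The barrier belongs to a single starting conformer. The potential aims to copy ωB97M-V/def2-TZVPD.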